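Given `C[C@:5]12C[C@H](C(F)(F)F)[C@H:3]([CH:9]=[N:7]1)[N:8]=[N:2]2>>C[C:5]1=[N:7][CH:9]=[CH:3][C@@H](C(F)(F)F)C1.[N:8]#[N:2]`, which of the bonds C5-N2, N8-C3, C5-N7, N2-N8, C3-C9 and C9-N7 have to break, and which change their order?

As drawn, from left to right, this step is a retro-Diels-Alder loss of dinitrogen from the bicyclic adduct of an azine and an alkene.

Answer: two bonds have to break, C5-N2 and N8-C3; the other four change their order, and none of the six joins a pair of atoms that is unbonded in the reactant. The reactant has two bridgehead carbons, C5 and C3, joined by three bridges of two atoms each, and any two bridges close a six-membered ring with the bridgeheads. One bridge is the nitrogen-nitrogen double bond N2-N8, with N2 on C5 and N8 on C3. Another runs from N7 on C5 to C9 on C3; N7 and C9 share a double bond, and C9 carries one hydrogen. The remaining bridge is saturated: a methylene on C5, then a ring carbon on C3 that carries a hydrogen and the trifluoromethyl group. Beyond its three bridges, C5 bears a methyl group and C3 a hydrogen.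

All six bonds in question lie in the one ring C5, N2, N8, C3, C9, N7. At C5, C5-N2 breaks and C5-N7 rises to a double bond. At C3, N8-C3 breaks and C3-C9 rises to a double bond. Between these two, C9-N7 drops to a single bond. N2-N8, cut loose from both bridgeheads, rises to a triple bond, and the two nitrogen atoms are released as dinitrogen, `N#N`.

The product `C[C:5]1=[N:7][CH:9]=[CH:3][C@@H](C(F)(F)F)C1` keeps one ring, six-membered, made of C5, N7, C9, C3 and the two carbons of the saturated bridge. C5 now bears the methyl group, the methylene and its double bond to N7, while C3 bears its hydrogen and its double bond to C9. The carbon with the trifluoromethyl group is the one stereocentre left of the three drawn in the reactant.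

B3LYP-D3(BJ)/def2-SVP for energies, geometries and harmonic frequencies alike, an ideal gas at 298.15 K and 1 atm; in this class one molecule passes through the saddle point, and barriers count from the reactant at its lowest located minimum. A Gibbs free energy of activation adds to the electronic barrier the changes in zero-point energy, thermal enthalpy and, times minus the temperature, entropy. The barrier goes from 6.7 kcal/mol in electronic energy to 4.6 kcal/mol in free energy: by -2.1 kcal/mol. By itself the entropy term is -0.6 kcal/mol: on one molecule's way to the saddle point, translation and nearly all rotation stay as they were. In the 214 reactions counted for this class the median correction is -2.2 kcal/mol, four in five from -2.4 kcal/mol to -1.9 kcal/mol; here it lies inside that range. A margin of 0.3 kcal/mol around the electronic barrier less 2.2 kcal/mol took in at least four in five of these reactions: keep it for a further reaction. For this reaction the median correction gives 4.5 kcal/mol, the computed barrier 4.6 kcal/mol: a gap of 0.1 kcal/mol, inside the margin.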